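`CC1(c2c(F)c(F)c(F)c(F)c2F)C[C:7](=[O+:2][O-:9])C1`

Let us take the bonds one by one: C7-O9 forms, C7-O2 drops to a single bond, and nothing breaks outright. The drawing on our board is `CC1(c2c(F)c(F)c(F)c(F)c2F)C[C:7](=[O+:2][O-:9])C1>>C[C@]1(c2c(F)c(F)c(F)c(F)c2F)C[C@@:7]2(C1)[O:2][O:9]2`. The step drawn here, read from left to right, is a closure of a carbonyl oxide to a dioxirane.

Now we look around the reacting atoms. In the reactant, O2 carries the formal positive charge and O9 the formal negative charge. A four-membered carbon ring bears a methyl group and a pentafluorophenyl group on one carbon. C7 stands across that ring, with a methylene group on each side. In the product, a three-membered ring of one carbon and two oxygens shares that carbon with the four-membered ring.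

So we have some questions for the saddle point. How close has O9 come to C7? How far has each bond changed? What happens to the charges on the two atoms that are joining?

First, our terms: the bond orders are of Wiberg's kind, in the IAO basis and the charges are IAO charges, at B3LYP-D3(BJ)/def2-SVP. The optimised saddle point shows a C7-O9 distance of 1.97 Å at the transition state, and the closed ring has a C7-O9 distance of 1.38 Å at the product end of the path. Turning to the saddle point's bonds, we read a bond order of 0.37 for C7-O9 at the transition state and a bond order of 1.38 for C7-O2. C7-O9 has made 11% of its change in bond order. This is an early transition state.

For the charges, the reactant has C7 with a charge of 0.30 e at the reactant end of the path and O9 with a charge of -0.45 e. At the saddle point we find C7 with a charge of 0.42 e at the transition state and O9 with a charge of -0.42 e.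

What does the whole path look like? The path has a single stage.

How high is the climb? Before we answer, energies are given in electronic energy at ωB97M-V/def2-TZVP//B3LYP-D3(BJ)/def2-SVP in the gas phase and a barrier is counted from the reactant at its lowest located minimum, unless something else is named. For this closure the calculation finds a barrier that comes to 16.4 kcal/mol in electronic energy above the reactant at its lowest located minimum at ωB97M-V/def2-TZVP//B3LYP-D3(BJ)/def2-SVP in the gas phase.

How far does a surrounding continuum move that figure? Going from the gas phase to the SMD (solvation model based on density) continuum model of acetonitrile at B3LYP-D3(BJ)/def2-SVP, in electronic energy, moves the barrier, counted from the reactant at its lowest located minimum, by 0.2 kcal/mol: the two values count as about the same.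

And where does the step end? The path closes with a reaction energy that comes to -26.8 kcal/mol in electronic energy between the reactant and the product, each at its lowest located minimum at ωB97M-V/def2-TZVP//B3LYP-D3(BJ)/def2-SVP in the gas phase.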